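What exactly changes between the two sides of this step?

Look at what sits at the reacting atoms in the drawing: `CCOC(=O)[CH2:5][N+:6]#[C-:8]>>CCOC(=O)[CH2:5][C:8]#[N:6]`. As drawn, from left to right, this step is a rearrangement of an isocyanide to a nitrile. On the left, C5 is a methylene carbon that carries the ethyl ester group through its carbonyl carbon, and it is bonded to N6, the inner atom of the isocyano group. N6 bears a formal positive charge. C8, the end atom of that group, bears a formal negative charge, and a triple bond joins the two. The molecule on the right is also an ethyl ester, now with a cyano group on C5 and no formal charge on any atom. In that group C8 is the inner atom and N6 the end atom. Each side is one neutral molecule, and the two are isomers. Two bonds change in the step. C5-C8 forms, a new bond between the methylene carbon and the carbon at the end of the isocyano group. C5-N6 breaks, and the methylene carbon parts from nitrogen.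

The level is B3LYP-D3(BJ)/def2-SVP in the gas phase, for geometries and harmonic frequencies too; the two reaction energies told here are taken between the reactant and the product, each at its lowest located minimum, as the product side's energy less the reactant side's; the class is one in which one molecule becomes another; 298.15 K, every species an ideal gas at 1 atm. A correction of +0.1 kcal/mol leads from this step's reaction energy of -21.3 kcal/mol in electronic energy to -21.2 kcal/mol in free energy. This correction is made of +0.2 kcal/mol in zero-point energy and thermal enthalpy and -0.1 kcal/mol in the entropy term. Across all classes, over 14,077 computed steps in which one molecule becomes another (none larger than 26 non-hydrogen atoms), around a median of 0.0 kcal/mol, four in five of the corrections lie from -1.7 kcal/mol to +2.8 kcal/mol; for a step whose class is not counted, that gives: the electronic reaction energy as it stands, margin 2.8 kcal/mol. For the 192 steps counted in this class alone the correction has a median of +0.4 kcal/mol and spans +0.1 kcal/mol to +0.5 kcal/mol in four cases of five; this step lies at the lower end of that range. The reaction energy in free energy of a further step of this class is estimated by its electronic reaction energy plus 0.4 kcal/mol, the margin being 0.3 kcal/mol (how far that range reaches from its median); a margin here is on the correction alone, not on the reaction energy's own accuracy. Worked on this step, the rule by the count of molecules keeps -21.3 kcal/mol; computed: -21.2 kcal/mol; 0.1 kcal/mol apart, inside the count's margin of 2.8 kcal/mol. Worked with the class's median, -21.3 kcal/mol plus 0.4 kcal/mol comes to -20.9 kcal/mol, 0.3 kcal/mol from the computed -21.2 kcal/mol, inside the class's margin of 0.3 kcal/mol; of the two the rule by the count of molecules lands nearer.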